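`C[NH:8][CH3:3].N/[N:7]=[CH:4]\O`

Which bonds have to be made and broken among N8, C4, C3 and N7? Start from the reaction as drawn: `C[NH:8][CH3:3].N/[N:7]=[CH:4]\O>>C[NH:8][CH:4](O)[N:7](N)[CH3:3]`. What changes in this step is this: two carbon-nitrogen bonds form, a carbon-nitrogen bond breaks and a carbon-nitrogen double bond becomes a single bond; the class of this step holds steps that start from two molecules, taken from a public data set and computed anew, that share one pattern of such changes with it. In the steps of one class the same bonds change and the same ones share an atom; the members have at most 10 non-hydrogen atoms.

What are the two molecules? The one on the left is dimethylamine: N8 carries one hydrogen and two methyl groups, and the carbon of one of these methyl groups is C3. The other molecule is an open chain of four non-hydrogen atoms. Its centre is the carbon-nitrogen double bond between C4 and N7. N7 bears an amino group, and C4 bears a hydroxyl group and one hydrogen.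

Now, what happens at these atoms? N8-C4 forms, joining the amine nitrogen to the carbon of the double bond. C3-N8 breaks, and C3-N7 forms, which places the methyl group on the other nitrogen. C4-N7 drops to a single bond. Each of the four reacting atoms takes part in two of these four changes, and at the saddle point they form a ring of four atoms.

And what is new in the product? C4 now bears four neighbours: N8, N7, the hydroxyl group and its hydrogen. N7 now bears three: C4, the methyl group of C3 and the amino group.

The two barriers are taken from the separated molecules; one level serves throughout, B3LYP-D3(BJ)/def2-SVP, for geometries and harmonic frequencies too; free energies are for ideal gases at 1 atm each, 298.15 K; in this class two molecules meet at the saddle point. To the electronic barrier are added the changes in zero-point energy and thermal enthalpy and the entropy term, which is minus the temperature times the change in entropy. +12.3 kcal/mol: that is the correction of this step, whose barrier is 68.2 kcal/mol in electronic energy and 80.5 kcal/mol in free energy. By itself the entropy term is +13.0 kcal/mol: two molecules that moved freely are one unit at the saddle point, and that motion is now vibration. Four in five of 102 counted steps of the class show a correction from +12.0 kcal/mol to +15.1 kcal/mol, median +13.9 kcal/mol; this step's correction lies inside that range. The rule to carry over: electronic barrier plus 13.9 kcal/mol gives the barrier in free energy, within 1.9 kcal/mol for at least four in five counted steps. This step's own sum, 82.1 kcal/mol, misses the computed 80.5 kcal/mol by 1.6 kcal/mol: inside the margin.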